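`CC(=O)OC[C:8](COC(C)=O)=[C:4]=O.FC(F)(F)[C:5]#[CH:7]`

The bonds to make are C8-C7 and C4-C5, in `CC(=O)OC[C:8](COC(C)=O)=[C:4]=O.FC(F)(F)[C:5]#[CH:7]>>CC(=O)OC[C:8]1(COC(C)=O)[C:4](=O)[C:5](C(F)(F)F)=[CH:7]1`. On the way, C8-C4 drops to a single bond, and C5-C7 goes from a triple bond to a double bond. As drawn, from left to right, this step is a [2+2] cycloaddition of a ketene with an alkyne to a cyclobutenone.

Now the groups on the reacting atoms. Here, partner A is `CC(=O)OC[C:8](=[C:4]=O)COC(C)=O`, which bears C4 and C8, and partner B is `[CH:7]#[C:5]C(F)(F)F`, which bears C5 and C7. On partner A, C4 carries the oxygen, and C8 carries two identical side arms, each a methylene group joined to an acetate ester. On partner B, C5 carries the trifluoromethyl group and C7 carries a hydrogen. The drawing joins C4 to the carbon with the trifluoromethyl group and C8 to the carbon with the hydrogen. The product has a four-membered ring with a ketone in it.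

That leaves plenty to ask. Do the two new bonds grow in step, or does one run ahead? Which partner hands electrons to the other? How high is the climb, and where does the step end?

Start with the geometry at the top of the climb. The optimised structure has C8-C7 at 2.74 Å and C4-C5 at 1.69 Å at the transition state. How far has each bond come? Here, charges are IAO charges and bond orders are Wiberg bond orders in the IAO basis, at B3LYP-D3(BJ)/def2-SVP. C4-C5 is further along than C8-C7 at the transition state. In numbers, C4-C5 has covered 61% of the way to its product bond order at the transition state, and C8-C7 has covered 21% of the way to its product bond order. The two bonds already present in the partners carry a bond order of 1.40 for C8-C4 and a bond order of 2.24 for C5-C7. The saddle point has a single imaginary frequency of 123i cm-1, and of the stretching of the two forming bonds in the imaginary mode, C4-C5 makes up 82%.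

Where on the path does this structure sit? The saddle point is central, and the two forming bonds have made 41% of their change in bond order on average at the transition state.

Next, the electrons. Partner B has given up 0.17 e of charge at the transition state, and partner A has taken up 0.17 e of charge at the transition state. The ketene carbon shows a charge of 0.44 e on C4 at the reactant end of the path and a charge of 0.32 e on C4 at the transition state.

Now for the cost. Unless something else is named, an energy here is an enthalpy at ωB97M-V/def2-TZVP on geometries from B3LYP-D3(BJ)/def2-SVP in the gas phase and a barrier is counted from the complex of the two partners. For the climb itself, the calculation gives a barrier that comes to 34.7 kcal/mol above the complex of the two partners, in enthalpy at ωB97M-V/def2-TZVP//B3LYP-D3(BJ)/def2-SVP in the gas phase. Once the ring is closed, the two new bonds show C8-C7 measuring 1.53 Å at the product end of the path and C4-C5 measuring 1.50 Å. The step ends with a reaction energy that comes to -40.4 kcal/mol between the minima at the two ends of the path, in enthalpy at ωB97M-V/def2-TZVP//B3LYP-D3(BJ)/def2-SVP in the gas phase.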